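In `[S-:8][N+:5]#[C:1]c1ccc(Cl)cc1` a benzene ring with chlorine para to the point of attachment sits on C1, C1 is triply bonded to N5, and N5 carries the formal positive charge next to S8 with its formal negative charge. In `[CH:9]#[C:6]c1ccco1` a furan ring, joined through the carbon next to its oxygen, sits on C6, and the other end of the triple bond, C9, carries a hydrogen. The two partners meet as `Clc1ccc([C:1]#[N+:5][S-:8])cc1.c1coc([C:6]#[CH:9])c1>>Clc1ccc(-[c:1]2[n:5][s:8][cH:9][c:6]2-c2ccco2)cc1`. As drawn, from left to right, this step is a 1,3-dipolar cycloaddition of a nitrile sulfide to an alkyne. The product holds a new five-membered ring, with the chlorophenyl and furyl groups on neighbouring carbons. Read from the drawing, C1-C6 forms and S8-C9 forms, so the carbon bearing the chlorophenyl group bonds to the alkyne carbon bearing the furan, and sulfur bonds to the alkyne carbon bearing hydrogen.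

How high is the barrier of this step? How many numbers can one saddle point carry, and how do they differ with the kind of energy, the level of theory and the medium? Throughout, barriers are counted from the separated molecules; unless something else is named they are given in electronic energy, in the gas phase, at ωB97M-V/def2-TZVP//B3LYP-D3(BJ)/def2-SVP. The calculation finds a barrier in electronic energy above the separated molecules at ωB97M-V/def2-TZVP//B3LYP-D3(BJ)/def2-SVP in the gas phase that comes to 8.8 kcal/mol.

The kinds of energy come first. Zero-point energy is the vibrational energy that a molecule keeps even at absolute zero. With that term included, the saddle point comes out with a barrier in electronic energy with zero-point energy above the separated molecules at ωB97M-V/def2-TZVP//B3LYP-D3(BJ)/def2-SVP in the gas phase that comes to 9.2 kcal/mol. Enthalpy brings a barrier in enthalpy above the separated molecules at ωB97M-V/def2-TZVP//B3LYP-D3(BJ)/def2-SVP in the gas phase that comes to 9.0 kcal/mol. Free energy enters next, with a barrier in free energy (harmonic, 1 atm) above the separated molecules at ωB97M-V/def2-TZVP//B3LYP-D3(BJ)/def2-SVP in the gas phase that comes to 21.7 kcal/mol. What number does another treatment of the low modes give? The answer is a barrier in free energy (low modes after Grimme, 1 atm) above the separated molecules at ωB97M-V/def2-TZVP//B3LYP-D3(BJ)/def2-SVP in the gas phase that comes to 22.7 kcal/mol. And the standard state? Passing to the other one gives a barrier in free energy (harmonic, 1 M) above the separated molecules at ωB97M-V/def2-TZVP//B3LYP-D3(BJ)/def2-SVP in the gas phase that comes to 19.8 kcal/mol and a barrier in free energy (low modes after Grimme, 1 M) above the separated molecules at ωB97M-V/def2-TZVP//B3LYP-D3(BJ)/def2-SVP in the gas phase that comes to 20.8 kcal/mol.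

The level of theory is the next thing to vary, on unchanged geometries. Keeping the structures of the saddle point and of the minima on both sides as B3LYP-D3(BJ)/def2-SVP gave them, the barrier in electronic energy above the separated molecules in the gas phase is 5.7 kcal/mol at B3LYP-D3(BJ)/def2-SVP, 8.7 kcal/mol at ωB97X-D/def2-SVP, 11.7 kcal/mol at ωB97X-D/def2-TZVP and 8.8 kcal/mol at ωB97M-V/def2-TZVP. Set against the geometry's own level, in electronic energy in the gas phase, the change from B3LYP-D3(BJ)/def2-SVP to ωB97X-D/def2-SVP//B3LYP-D3(BJ)/def2-SVP raises the barrier, counted from the separated molecules, by 3.0 kcal/mol. Likewise, in electronic energy in the gas phase, the change from B3LYP-D3(BJ)/def2-SVP to ωB97X-D/def2-TZVP//B3LYP-D3(BJ)/def2-SVP raises the barrier, counted from the separated molecules, by 5.9 kcal/mol.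

What happens to the barrier when the surroundings of the molecules change? Going from the gas phase to a conductor-like polarizable continuum model of acetonitrile at B3LYP-D3(BJ)/def2-SVP, in electronic energy, raises the barrier, counted from the separated molecules, by 3.1 kcal/mol, while going from the gas phase to the SMD (solvation model based on density) continuum model of acetonitrile at B3LYP-D3(BJ)/def2-SVP, in electronic energy, raises the barrier, counted from the separated molecules, by 3.5 kcal/mol. For the second solvent, going from the gas phase to a conductor-like polarizable continuum model of toluene at B3LYP-D3(BJ)/def2-SVP, in electronic energy, raises the barrier, counted from the separated molecules, by 1.6 kcal/mol, while going from the gas phase to the SMD (solvation model based on density) continuum model of toluene at B3LYP-D3(BJ)/def2-SVP, in electronic energy, raises the barrier, counted from the separated molecules, by 2.8 kcal/mol.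

The step leads to the ring product. It shows a -68.2 kcal/mol reaction energy in electronic energy between the minima at the two ends of the path at B3LYP-D3(BJ)/def2-SVP in the gas phase. It has a -78.4 kcal/mol reaction energy in electronic energy between the minima at the two ends of the path at ωB97M-V/def2-TZVP//B3LYP-D3(BJ)/def2-SVP in the gas phase.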